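For `C/[C:1]([CH3:7])=[C:2](\c1ccc(Cl)cc1)[CH:8]=[O:4]>>C[C:1](=[CH2:7])/[C:2](c1ccc(Cl)cc1)=[CH:8]\[OH:4]`, the forecaster thought of one hydrogen moving inside one molecule, from the methyl carbon C7 to the carbonyl oxygen O4. The step drawn here, read from left to right, is a [1,5] sigmatropic shift of hydrogen from a methyl group, cis to the carbonyl group, to the oxygen of an enone or enal, giving a dienol.

The drawing is easy to read. C1 carries two methyl groups, and C7 is the one on the same side as the aldehyde group. C1 is double-bonded to C2, C2 carries the chlorophenyl ring and the aldehyde carbon C8, and C8 is double-bonded to O4. In the product the former H7 sits on O4, so H7-C7 breaks and H7-O4 forms. C7-C1 rises to a double bond, and so does C2-C8. C1-C2 drops to a single bond, and so does C8-O4.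

The forecaster reasoned that giving up the strong carbon-oxygen double bond for an enol would be costly, so the step should run uphill. It reasoned that the barrier should stand above that cost. The forecaster judged that the groups on the skeleton would give little help. The chlorine on the ring was thought to be too remote to touch a neutral hydrogen shift. The forecaster argued that the climb should be hard without a catalyst, because the orbitals of the carbon-hydrogen bond would have to reach the lone pair on oxygen. The forecaster concluded that an uphill step should have a late transition state. The forecaster pictured H7-C7 stretched and H7-O4 already short at that point, with the hydrogen a little past the midpoint toward O4.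

Now to the calculation. The level is ωB97M-V/def2-TZVP//B3LYP-D3(BJ)/def2-SVP in the gas phase, the energies are given in electronic energy with zero-point energy and a barrier is counted from the minimum at the reactant end of the path, unless something else is named. For this step the computed result is a barrier of 26.2 kcal/mol in electronic energy with zero-point energy above the minimum at the reactant end of the path at ωB97M-V/def2-TZVP//B3LYP-D3(BJ)/def2-SVP in the gas phase. The blind forecast of 34.0 kcal/mol for the barrier in electronic energy with zero-point energy above the minimum at the reactant end of the path at ωB97M-V/def2-TZVP//B3LYP-D3(BJ)/def2-SVP in the gas phase lies 7.8 kcal/mol over the calculated value. The dienol closes the path, with a 7.8 kcal/mol reaction energy in electronic energy with zero-point energy between the minima at the two ends of the path at ωB97M-V/def2-TZVP//B3LYP-D3(BJ)/def2-SVP in the gas phase. The path has a single stage.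

Next comes the moving hydrogen itself. The carbon side starts with H7-C7 at 1.10 Å at the reactant end of the path and reaches H7-C7 at 1.39 Å at the transition state. The forecast of 1.38 Å for H7-C7 is 0.01 Å shorter than the calculated value and counts as a hit. On the oxygen side the calculation has H7-O4 at 0.97 Å at the product end of the path and H7-O4 at 1.25 Å at the transition state. The forecast of 1.26 Å for H7-O4 is 0.01 Å longer than the calculated value and counts as a hit.

The electrons come next. The charges are IAO charges and the bond orders are of Wiberg's kind, in the IAO basis, at B3LYP-D3(BJ)/def2-SVP. On the hydrogen the calculation has a charge of 0.16 e on H7 at the reactant end of the path and a charge of 0.27 e on H7 at the transition state. The carbon it leaves carries a charge of -0.39 e on C7 at the reactant end of the path and a charge of -0.45 e on C7 at the transition state. The oxygen it moves to carries a charge of -0.40 e on O4 at the reactant end of the path and a charge of -0.41 e on O4 at the transition state.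

Along the skeleton, the optimised structure has a bond order of 1.38 for C7-C1, a bond order of 1.37 for C2-C8 and a bond order of 1.31 for C1-C2. The carbonyl end stands at a bond order of 1.44 for C8-O4. The two bonds to the hydrogen show a bond order of 0.42 for H7-O4 and a bond order of 0.43 for H7-C7. H7-O4 has covered 51% of the way to its product bond order, and H7-C7 has covered 55% of the way to its product bond order. The two forming and breaking bonds have made 53% of their change in bond order on average, with a synchronicity of 0.96 at the transition state. At the transition state, H7-C7 and H7-O4 are about equally far along. The blind forecast that the transition state would be late does not hold: this is a central transition state.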